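`C1C[N+:6]([O-:7])=[CH:5]C1.C[C:1](C)=[CH:8]C(=O)C(F)(F)F`

What can be read off the drawings before any energy is named? Both reactions start from the same cyclic nitrone, `[O-:7][N+:6]1=[CH:5]CCC1`, a five-membered ring with O7 on N6 and a double bond between N6 and C5. The partner is an alkene with two methyl groups on C1 and one hydrogen on C8. The remaining position on C8 is what varies: a trifluoroacetyl group in `CC(C)=CC(=O)C(F)(F)F` and a trifluoromethoxy group in `CC(C)=COC(F)(F)F`. The trifluoroacetyl member is drawn as `C1C[N+:6]([O-:7])=[CH:5]C1.C[C:1](C)=[CH:8]C(=O)C(F)(F)F>>C[C:1]1(C)[O:7][N:6]2CCC[C@@H:5]2[C@H:8]1C(=O)C(F)(F)F`, and the trifluoromethoxy member as `C1C[N+:6]([O-:7])=[CH:5]C1.C[C:1](C)=[CH:8]OC(F)(F)F>>C[C:1]1(C)[O:7][N:6]2CCC[C@@H:5]2[C@H:8]1OC(F)(F)F`. Two bonds form in each, C5-C8 and O7-C1, and a ring closes through C1, O7, N6, C5 and C8. The varied group stands directly on C8, an atom that gains a bond. The trifluoroacetyl group joins C8 through a carbonyl carbon, the trifluoromethoxy group through an oxygen.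

What should such a change do? The forecaster reasoned that the trifluoroacetyl group would act as a strong acceptor in conjugation with the double bond. It would pull the alkene's empty orbital down, and the nitrone's filled orbital should then match it well in energy and shape. The forecaster judged the trifluoromethoxy group to be roughly neutral, since its fluorines would drain the oxygen lone pair. Neither frontier pairing with the nitrone should then be strong in that member. The forecaster expected the trifluoroacetyl member to have the lower barrier and put a figure on the gap.

Unless something else is named, barriers are counted from the separated molecules and given in electronic energy, in the gas phase, at ωB97M-V/def2-TZVP//B3LYP-D3(BJ)/def2-SVP. The blind forecast that the trifluoroacetyl member would have the lower barrier holds: the barrier in electronic energy above the separated molecules at ωB97M-V/def2-TZVP//B3LYP-D3(BJ)/def2-SVP in the gas phase for the trifluoromethoxy member, 13.1 kcal/mol, is higher than that for the trifluoroacetyl member, 3.2 kcal/mol. As for the size of the gap, the blind forecast of 4.0 kcal/mol for the gap by which the trifluoroacetyl member would lie below the other, both barriers taken in electronic energy above the separated molecules at ωB97M-V/def2-TZVP//B3LYP-D3(BJ)/def2-SVP in the gas phase, came out 5.9 kcal/mol too small. For the two alkenes in the calculation, the barrier in electronic energy above the separated molecules at ωB97M-V/def2-TZVP//B3LYP-D3(BJ)/def2-SVP in the gas phase of the trifluoromethoxy member lies 9.9 kcal/mol above that of the trifluoroacetyl member.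

What has to be known next is how each transition state is built, bond by bond. The bond orders are of Wiberg's kind, in the IAO basis, at B3LYP-D3(BJ)/def2-SVP. The varied group stands on C8. The bond to ask about next is C5-C8, where C8 meets the nitrone carbon. The share of its change in bond order that C5-C8 has made at the transition state of the trifluoroacetyl member, 31%, is smaller than that at the transition state of the trifluoromethoxy member, 42%. What then of the other new bond, between C1 and the nitrone oxygen? The share of its change in bond order that O7-C1 has made at the transition state of the trifluoroacetyl member, 58%, is larger than that at the transition state of the trifluoromethoxy member, 38%. Inside the trifluoroacetyl member, how do the two bonds stand against each other? O7-C1 is further along than C5-C8 at the transition state of the trifluoroacetyl member. How evenly do the two bonds change in each member? The synchronicity at the transition state of the trifluoroacetyl member, 0.69, is smaller than that at the transition state of the trifluoromethoxy member, 0.94. Does the mean of the two bonds tell the members apart? The mean share of their change in bond order that the two forming bonds have made at the transition state of the trifluoroacetyl member, 44%, and that at the transition state of the trifluoromethoxy member, 40%, are about the same. And where on the path does each saddle point stand? The transition state is central in both members.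

Where does the step end? The reaction energy in electronic energy between the separate, relaxed molecules of the two sides at ωB97M-V/def2-TZVP//B3LYP-D3(BJ)/def2-SVP in the gas phase for the trifluoromethoxy member, -36.2 kcal/mol, is lower than that for the trifluoroacetyl member, -31.8 kcal/mol. Does the same order of barriers appear at the geometry's own level? The barrier in electronic energy above the separated molecules at B3LYP-D3(BJ)/def2-SVP in the gas phase for the trifluoroacetyl member, 0.0 kcal/mol, is lower than that for the trifluoromethoxy member, 8.2 kcal/mol.

Does the share of bond-order change at C5-C8 go along with the barrier in this pair? In this pair the lower barrier in electronic energy above the separated molecules at ωB97M-V/def2-TZVP//B3LYP-D3(BJ)/def2-SVP in the gas phase goes with the smaller share of its change in bond order that C5-C8 has made at the transition state.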